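The reactant `F/[CH:8]=[C:3](Cl)/[CH:4]=[CH:2]\[CH:11]=[CH:1]/[CH3:7]` is an open chain that ends on one side in a methyl group, C7, attached to C1, and on the other in C8, which bears fluorine. Three double bonds run along it: C1-C11, C2-C4 and C3-C8. Chlorine sits on C3, next to C8, while C4, on the other side of C3, carries hydrogen and no halogen.

Two paths start from this structure, and H7 of the methyl group is the atom that moves in each. The one-seven hydrogen shift to EZ-triene is drawn as `F/[CH:8]=[C:3](Cl)/[CH:4]=[CH:2]\[CH:11]=[CH:1]/[CH3:7]>>F[CH2:8]/[C:3](Cl)=[CH:4]\[CH:2]=[CH:11]/[CH:1]=[CH2:7]`. Here H7-C7 breaks and H7-C8 forms. C7-C1, C11-C2 and C4-C3 each rise to a double bond, and C1-C11, C2-C4 and C3-C8 each drop to a single bond. The product is `[CH2:7]=[CH:1]/[CH:11]=[CH:2]\[CH:4]=[C:3](\Cl)[CH2:8]F`, with fluorine on a saturated C8. The one-five hydrogen shift to ZZ-triene is drawn as `F/C=C(Cl)/[CH:4]=[CH:2]\[CH:11]=[CH:1]/[CH3:7]>>F/C=C(\Cl)[CH2:4]/[CH:2]=[CH:11]\[CH:1]=[CH2:7]`. H7-C7 breaks here too, but H7-C4 forms. C7-C1 and C11-C2 rise to a double bond, and C1-C11 and C2-C4 drop to a single bond. The product is `C=C/C=C\C/C(Cl)=C/F`, with the halogen-bearing double bond still in place.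

The forecaster reasoned that the shift to C8 would run through a helical arrangement that coils easily. The two cis inner double bonds should bring C7 and C8 toward each other in such a coil. The third double bond in the loop was thought to help as well. The forecaster thought that saturating the fluorine-bearing C8 would be favourable. For the shift to C4 it expected that the new bond would interrupt the conjugation of the diene with the halogenated alkene. That shorter loop should also have to flatten beside the halogenated vinyl group. The forecaster expected that the shift to C8 would have the lower barrier, and it guessed the size of the gap as well.

The level is ωB97M-V/def2-TZVP//B3LYP-D3(BJ)/def2-SVP in the gas phase and the energies are given in electronic energy, unless something else is named; a barrier is counted from the reactant at its lowest located minimum. The blind forecast that the one-seven hydrogen shift to EZ-triene path would have the lower barrier holds: the barrier in electronic energy above the reactant at its lowest located minimum at ωB97M-V/def2-TZVP//B3LYP-D3(BJ)/def2-SVP in the gas phase on the one-seven hydrogen shift to EZ-triene path, 29.0 kcal/mol, is lower than that on the one-five hydrogen shift to ZZ-triene path, 39.7 kcal/mol. On the size of the gap, the blind forecast of 9.0 kcal/mol for the gap by which the one-seven hydrogen shift to EZ-triene path would lie below the other, both barriers taken in electronic energy above the reactant at its lowest located minimum at ωB97M-V/def2-TZVP//B3LYP-D3(BJ)/def2-SVP in the gas phase, came out 1.7 kcal/mol too small, which counts as a hit.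

The two transition states are best read through the bonds to H7. The bond orders are of Wiberg's kind, in the IAO basis, at B3LYP-D3(BJ)/def2-SVP. The saddle point of the shift to C8 shows H7-C8 at 1.36 Å and H7-C7 at 1.37 Å at the transition state of the one-seven hydrogen shift to EZ-triene path. In bond order, H7-C8 stands at 49% of its change in bond order, and H7-C7 stands at 52% of its change in bond order. At the transition state of the one-seven hydrogen shift to EZ-triene path, H7-C7 and H7-C8 are about equally far along.

The shift to C4 poses the same two questions. Its saddle point shows H7-C4 at 1.45 Å and H7-C7 at 1.42 Å at the transition state of the one-five hydrogen shift to ZZ-triene path. In bond order, H7-C4 stands at 47% of its change in bond order, and H7-C7 stands at 51% of its change in bond order. At the transition state of the one-five hydrogen shift to ZZ-triene path, H7-C7 and H7-C4 are about equally far along.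

Returning to the fork, the barrier in electronic energy above the reactant at its lowest located minimum at ωB97M-V/def2-TZVP//B3LYP-D3(BJ)/def2-SVP in the gas phase of the one-five hydrogen shift to ZZ-triene path lies 10.7 kcal/mol above that of the one-seven hydrogen shift to EZ-triene path. The one-seven hydrogen shift to EZ-triene path is favoured over the one-five hydrogen shift to ZZ-triene path, of the paths computed.

As for the position of the saddle points along their paths, the transition state is central in both paths. The carbon that H7 leaves is C7 on each path, and this bond allows a direct comparison. H7-C7 at the transition state of the one-five hydrogen shift to ZZ-triene path, 1.42 Å, is longer than that bond at the transition state of the one-seven hydrogen shift to EZ-triene path, 1.37 Å, while the share of its change in bond order that H7-C7 has made at the transition state of the one-seven hydrogen shift to EZ-triene path, 52%, and that at the transition state of the one-five hydrogen shift to ZZ-triene path, 51%, are about the same. Between the two sides of each reaction, the reaction energy in electronic energy between the separate, relaxed molecules of the two sides at ωB97M-V/def2-TZVP//B3LYP-D3(BJ)/def2-SVP in the gas phase on the one-seven hydrogen shift to EZ-triene path, -0.3 kcal/mol, is lower than that on the one-five hydrogen shift to ZZ-triene path, 2.1 kcal/mol. At the geometry's own level, the barrier in electronic energy above the reactant at its lowest located minimum at B3LYP-D3(BJ)/def2-SVP in the gas phase on the one-seven hydrogen shift to EZ-triene path, 21.8 kcal/mol, is lower than that on the one-five hydrogen shift to ZZ-triene path, 37.5 kcal/mol.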